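`C[C:2](=[O:6])[C:9](C(F)(F)F)=[C:8]=[O:7].[CH:5]#[CH:10]>>C[c:2]1[o:6][cH:5][cH:10][c:8](=[O:7])[c:9]1C(F)(F)F`

`C[C:2](=[O:6])[C:9](C1CCCC1)=[C:8]=[O:7].[CH:5]#[CH:10]>>C[c:2]1[o:6][cH:5][cH:10][c:8](=[O:7])[c:9]1C1CCCC1`

The two reactions drawn here belong to one class: read from left to right, each is a [4+2] cycloaddition of an alpha-oxoketene with an alkyne to a 4H-pyran-4-one.

The one change between the two structures is the group on C9: the trifluoromethyl member carries a trifluoromethyl group there, and the cyclopentyl member a cyclopentyl ring joined through one of its carbons. Around that group, the alpha-oxoketene is alike in both members. C9 is bonded to C2, the carbonyl carbon of an acetyl group whose oxygen is O6, and doubly bonded to C8, which is in turn doubly bonded to O7. The other molecule in both members is acetylene, its carbons C5 and C10 joined by a triple bond. Two bonds form, O6-C5 and C8-C10, and none breaks outright. C2-C9 rises to a double bond, O6-C2 and C9-C8 each drop to a single bond, and C5-C10 drops to a double bond. C9 is an end of neither new bond; it stands next to C8, which takes up C10. Each product contains a six-membered ring with one oxygen atom. That ring runs through O6, C5, C10, C8, C9 and C2, with O7 as a carbonyl oxygen on C8 and a methyl group on C2.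

Every barrier below is an electronic energy at B3LYP-D3(BJ)/def2-SVP; no lower barrier is named where the two lie within 1.0 kcal/mol; both members' barriers are counted from the separated molecules; each structure is the one optimised in the gas phase, with the solvent model added by a single-point calculation. In the gas phase, the trifluoromethyl member has a barrier of 15.1 kcal/mol and the cyclopentyl member one of 18.5 kcal/mol: the two lie 3.4 kcal/mol apart, and the trifluoromethyl member has the lower barrier. In a conductor-like polarizable continuum model of toluene the barrier is 16.3 kcal/mol for the trifluoromethyl member and 19.7 kcal/mol for the cyclopentyl member, a gap of 3.4 kcal/mol with the trifluoromethyl member as the lower. With the change of medium the trifluoromethyl member's barrier moves by +1.2 kcal/mol and the cyclopentyl member's by +1.2 kcal/mol; the gap, the cyclopentyl member's barrier less the trifluoromethyl member's, stays at +3.4 kcal/mol: unchanged to the tenth. With 299 pairs of 216 reactions of this class counted, barriers move by 1.4 kcal/mol in the median, gaps by 0.2 kcal/mol, each taken without its sign; in eight of ten pairs the gap moves by 0.4 kcal/mol at most; the order that is called in the gas phase, in 196 pairs, stands in the conductor-like model of toluene in 181, is turned round in none and is too close to call in 15; this pair is among those counted. Should a further pair of this class come up, the gap in the conductor-like model of toluene is estimated as the gap in the gas phase, plus or minus 0.4 kcal/mol in eight cases of ten; the barriers themselves move at least twice as far: 1.4 kcal/mol in the median against 0.2 kcal/mol; these numbers leave aside how near the continuum model comes to the truth. This pair's gap moves by 0.0 kcal/mol, within the allowance of 0.4 kcal/mol; and the order stands: the lower barrier is the trifluoromethyl member's in the gas phase and in the conductor-like model of toluene.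

How often such an estimate holds was counted on some computed cases of the class; for further cases it may hold less often.

Outside that comparison, on the same geometries, the more reliable ωB97M-V/def2-TZVP gives gas-phase barriers of 22.4 kcal/mol for the trifluoromethyl member and 25.1 kcal/mol for the cyclopentyl member.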